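`C[CH:2]=[O:5].C[C:8](O)=[C:4](C)C`

I start with the ring. Four atoms carry all the change: C2, O5, C8 and C4, and at the saddle point they form a ring of four atoms. The aldehyde is `C[CH:2]=[O:5]`. The enol is `C[C:8](O)=[C:4](C)C`. The product is `C[C@H:2]1[O:5][C@:8](C)(O)[C:4]1(C)C`.

I read the bonds off the drawings. C4-C2 forms. C8-O5 forms. C8-C4 drops to a single bond. C2-O5 drops to a single bond. C8 keeps its hydroxyl group and its methyl group. C4 keeps its two methyl groups. C2 keeps its hydrogen and its methyl group. That settles the step as drawn.

Now the energy. The saddle point and the minima on both sides were optimised at B3LYP-D3(BJ)/def2-SVP. The other two levels are single points on those same structures. Before any number I fix the convention: unless something else is named, an energy here is an electronic energy at B3LYP-D3(BJ)/def2-SVP in the gas phase, and a barrier is counted from the separated molecules.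

What do I want to know? How high is the barrier for closing this ring? And what does the choice among these three levels do to that number?

I take the shifts before the barriers. The first of the other levels comes now: set against B3LYP-D3(BJ)/def2-SVP, M06-2X/def2-TZVP//B3LYP-D3(BJ)/def2-SVP raises the barrier, counted from the separated molecules, by 2.5 kcal/mol, both in electronic energy in the gas phase. Then the next one: set against B3LYP-D3(BJ)/def2-SVP, ωB97M-V/def2-TZVP//B3LYP-D3(BJ)/def2-SVP moves the barrier, counted from the separated molecules, by 0.6 kcal/mol, which counts as about the same, both in electronic energy in the gas phase.

Now the barriers themselves, in the same order of levels. With the geometry's own level the step shows a 34.9 kcal/mol barrier in electronic energy above the separated molecules at B3LYP-D3(BJ)/def2-SVP in the gas phase. The next entry is a 37.3 kcal/mol barrier in electronic energy above the separated molecules at M06-2X/def2-TZVP//B3LYP-D3(BJ)/def2-SVP in the gas phase. The third entry is a 35.4 kcal/mol barrier in electronic energy above the separated molecules at ωB97M-V/def2-TZVP//B3LYP-D3(BJ)/def2-SVP in the gas phase.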